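Start with the groups on the reacting atoms, and read them off this reaction: `N#C/[CH:5]=[CH:4]/[CH:2]=[CH2:3].CC[C:8]#[C:1]C(=O)OC>>CC[C:8]1=[C:1](C(=O)OC)[C@H:5](C#N)[CH:4]=[CH:2][CH2:3]1`. C5 carries the cyano group, while its partner end of the diene, C3, is a bare methylene end. On the alkyne, C1 carries the ester group and C8 carries the ethyl group. So what has to change? Two bonds must form, C3-C8 and C5-C1, and they close a six-membered ring. C2-C4 rises to a double bond, while C3-C2 and C4-C5 each drop to a single bond. C8-C1 goes from triple to double.

As drawn, from left to right, this step is a Diels-Alder reaction with an alkyne as the dienophile. Turning an acyl group about its bond to the alkyne carbon can give more than one saddle point, and only one of them is given here, so its barrier is not shown to be the lowest; in a check of twelve reactions of ester and ketone alkynes (b3lyp-d3bj with def2-svp, three starts each, one group turned) two or three were found, the next about as high as the lowest on ten.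

What would you expect from these structures alone? The forecaster reasoned that the cyano group and the ester group would each draw density away from their own partner. It expected neither partner to be electron-rich, and it expected a weak interaction between the frontier orbitals. It thought that setting the two groups next to each other in the product should raise the barrier further. An alkyne should also cost more to bend than an alkene would, and the diene should pay a small extra cost for reaching its cisoid shape. The forecaster concluded that all of this should push the barrier up. On the energy of the whole step, the forecaster reasoned that two pi bonds would be traded for two sigma bonds, and it concluded that the reaction energy should be strongly negative.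

So how high is the climb? Begin by fixing what we count: the setting, unless another is named: electronic energy, ωB97M-V/def2-TZVP//B3LYP-D3(BJ)/def2-SVP, the gas phase, with a barrier measured from the separated molecules.

The calculation arrives at a barrier of 20.2 kcal/mol at ωB97M-V/def2-TZVP//B3LYP-D3(BJ)/def2-SVP in the gas phase, in electronic energy, above the separated molecules. On that climb, the blind forecast of 27.0 kcal/mol for the barrier in electronic energy above the separated molecules at ωB97M-V/def2-TZVP//B3LYP-D3(BJ)/def2-SVP in the gas phase proved 6.8 kcal/mol too high.

Now walk through the kinds of energy, one at a time. Add the zero-point energy and you have a barrier of 21.5 kcal/mol at ωB97M-V/def2-TZVP//B3LYP-D3(BJ)/def2-SVP in the gas phase, in electronic energy with zero-point energy, above the separated molecules. Pass to enthalpy and you meet a barrier of 20.8 kcal/mol at ωB97M-V/def2-TZVP//B3LYP-D3(BJ)/def2-SVP in the gas phase, in enthalpy, above the separated molecules.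

What is the free energy of activation? It is the quantity that enters the rate constant: the thermal cost of reaching the saddle point at a given temperature and pressure.

For that quantity you get a barrier of 36.2 kcal/mol at ωB97M-V/def2-TZVP//B3LYP-D3(BJ)/def2-SVP in the gas phase, in free energy (harmonic, 1 atm), above the separated molecules. Treat the low modes differently and you read a barrier of 36.1 kcal/mol at ωB97M-V/def2-TZVP//B3LYP-D3(BJ)/def2-SVP in the gas phase, in free energy (low modes after Grimme, 1 atm), above the separated molecules. Change the standard state and the harmonic treatment brings a barrier of 34.3 kcal/mol at ωB97M-V/def2-TZVP//B3LYP-D3(BJ)/def2-SVP in the gas phase, in free energy (harmonic, 1 M), above the separated molecules. Make both changes and you arrive at a barrier of 34.2 kcal/mol at ωB97M-V/def2-TZVP//B3LYP-D3(BJ)/def2-SVP in the gas phase, in free energy (low modes after Grimme, 1 M), above the separated molecules.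

Where does the step lead? The path ends in a -56.0 kcal/mol reaction energy at ωB97M-V/def2-TZVP//B3LYP-D3(BJ)/def2-SVP in the gas phase, in electronic energy, between the minima at the two ends of the path. The geometry method gives a -54.3 kcal/mol reaction energy at B3LYP-D3(BJ)/def2-SVP in the gas phase, in electronic energy, between the minima at the two ends of the path. The calculation also has a -61.4 kcal/mol reaction energy at ωB97M-V/def2-TZVP//B3LYP-D3(BJ)/def2-SVP in the gas phase, in electronic energy, between the separate, relaxed molecules of the two sides. The blind forecast of -45.0 kcal/mol for the reaction energy in electronic energy between the separate, relaxed molecules of the two sides at ωB97M-V/def2-TZVP//B3LYP-D3(BJ)/def2-SVP in the gas phase proved 16.4 kcal/mol too high.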